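In `CN(C)C(=O)[CH2:5][C:2](=O)[N-:4][N+:3](C)(C)C>>CN(C)C(=O)[CH2:5][N:4]=[C:2]=O.C[N:3](C)C`, C5-N4 forms, C5-C2 breaks and N4-N3 breaks. C2-N4 rises to a double bond. I read the left side atom by atom. C2 carries the carbonyl oxygen and is bonded to C5 and N4. C5 is a methylene carbon that also bears the dimethylamide group. N4 has the formal negative charge. N3 has the formal positive charge and three methyl groups. On the right, N4 is bonded to C5 and C2, and N3 has left as `CN(C)C`.

The step drawn here, read from left to right, is a Curtius-type rearrangement of an N-acyl aminimide, the carbon group passing from the acyl carbon to nitrogen as the tertiary amine leaves.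

Now the height. How high is the saddle point of this step? How does that number move when I change the kind of energy I quote? How does it move with the level, and with the medium? I fix my convention now: unless something else is named, an energy here is an electronic energy at ωB97M-V/def2-TZVP on geometries from B3LYP-D3(BJ)/def2-SVP in the gas phase and a barrier is counted from the reactant at its lowest located minimum. I start with the plain number. The calculation gives a barrier that comes to 40.0 kcal/mol above the reactant at its lowest located minimum, in electronic energy at ωB97M-V/def2-TZVP//B3LYP-D3(BJ)/def2-SVP in the gas phase.

I go through the kinds of energy in turn. Zero-point energy is the vibrational energy a molecule keeps even in its lowest vibrational state. Adding it, I have a barrier that comes to 35.8 kcal/mol above the reactant at its lowest located minimum, in electronic energy with zero-point energy at ωB97M-V/def2-TZVP//B3LYP-D3(BJ)/def2-SVP in the gas phase. Next I write down a barrier that comes to 36.8 kcal/mol above the reactant at its lowest located minimum, in enthalpy at ωB97M-V/def2-TZVP//B3LYP-D3(BJ)/def2-SVP in the gas phase. Then I reach a barrier that comes to 34.1 kcal/mol above the reactant at its lowest located minimum, in free energy (harmonic, 1 atm) at ωB97M-V/def2-TZVP//B3LYP-D3(BJ)/def2-SVP in the gas phase. I change the treatment of the low modes and get a barrier that comes to 34.5 kcal/mol above the reactant at its lowest located minimum, in free energy (low modes after Grimme, 1 atm) at ωB97M-V/def2-TZVP//B3LYP-D3(BJ)/def2-SVP in the gas phase. Now the standard state. I note a barrier that comes to 34.1 kcal/mol above the reactant at its lowest located minimum, in free energy (harmonic, 1 M) at ωB97M-V/def2-TZVP//B3LYP-D3(BJ)/def2-SVP in the gas phase. With the low modes treated the other way, I note a barrier that comes to 34.5 kcal/mol above the reactant at its lowest located minimum, in free energy (low modes after Grimme, 1 M) at ωB97M-V/def2-TZVP//B3LYP-D3(BJ)/def2-SVP in the gas phase.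

Now I hold the geometries fixed and change the level. The barrier in electronic energy above the reactant at its lowest located minimum in the gas phase, always with the saddle point and the minima on both sides as optimised at B3LYP-D3(BJ)/def2-SVP, comes to 35.0 kcal/mol at B3LYP-D3(BJ)/def2-SVP, 32.6 kcal/mol at B3LYP/6-31G(d), 37.3 kcal/mol at PBE0-D3(BJ)/def2-TZVP, 41.9 kcal/mol at ωB97X-D/def2-SVP and 40.0 kcal/mol at ωB97M-V/def2-TZVP. I take the shifts one at a time. Set against B3LYP-D3(BJ)/def2-SVP, B3LYP/6-31G(d)//B3LYP-D3(BJ)/def2-SVP lowers the barrier, counted from the reactant at its lowest located minimum, by 2.4 kcal/mol; both barriers are in electronic energy in the gas phase. Set against B3LYP-D3(BJ)/def2-SVP, PBE0-D3(BJ)/def2-TZVP//B3LYP-D3(BJ)/def2-SVP raises the barrier, counted from the reactant at its lowest located minimum, by 2.3 kcal/mol; both barriers are in electronic energy in the gas phase. Set against B3LYP-D3(BJ)/def2-SVP, ωB97X-D/def2-SVP//B3LYP-D3(BJ)/def2-SVP raises the barrier, counted from the reactant at its lowest located minimum, by 6.9 kcal/mol; both barriers are in electronic energy in the gas phase.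

Last I change the medium. Going from the gas phase to a conductor-like polarizable continuum model of acetonitrile at B3LYP-D3(BJ)/def2-SVP, in electronic energy, raises the barrier, counted from the reactant at its lowest located minimum, by 5.0 kcal/mol. I repeat that with the other model: going from the gas phase to the SMD (solvation model based on density) continuum model of acetonitrile at B3LYP-D3(BJ)/def2-SVP, in electronic energy, raises the barrier, counted from the reactant at its lowest located minimum, by 4.6 kcal/mol. Then I swap the solvent: going from the gas phase to a conductor-like polarizable continuum model of toluene at B3LYP-D3(BJ)/def2-SVP, in electronic energy, raises the barrier, counted from the reactant at its lowest located minimum, by 2.8 kcal/mol. Its other model comes next: going from the gas phase to the SMD (solvation model based on density) continuum model of toluene at B3LYP-D3(BJ)/def2-SVP, in electronic energy, raises the barrier, counted from the reactant at its lowest located minimum, by 1.7 kcal/mol.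

Where does the step lead? It ends at `CN(C)C(=O)CN=C=O` and the amine.

The step has a -24.5 kcal/mol reaction energy between the minima at the two ends of the path, in electronic energy at B3LYP-D3(BJ)/def2-SVP in the gas phase.

The step has a -19.4 kcal/mol reaction energy between the minima at the two ends of the path, in electronic energy at ωB97M-V/def2-TZVP//B3LYP-D3(BJ)/def2-SVP in the gas phase.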